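`[CH2:9]=[S+:2][O-:1].C[C:8](C)=[CH:4]C(F)F>>C[C:8]1(C)[CH2:9][S:2][O:1][C@H:4]1C(F)F`

`[CH2:9]=[S+:2][O-:1].C[C:8](C)=[CH:4]C(F)(F)F>>C[C:8]1(C)[CH2:9][S:2][O:1][C@H:4]1C(F)(F)F`

The two reactions shown share their class: either one, taken from left to right as drawn, is a 1,3-dipolar cycloaddition of a sulfine (a thiocarbonyl oxide) to an alkene.

Both reactions have one left-hand molecule in common, the sulfine, in which the methylene carbon C9 is doubly bonded to S2; S2 carries a positive formal charge, and O1, singly bonded to S2, carries a negative one. The other left-hand molecule in each reaction is an alkene: C8 bears two methyl groups and is doubly bonded to C4, which bears one hydrogen and one fluorinated group. The right-hand side of each reaction is a single neutral molecule with a ring of five atoms, which are, in turn, C8, C9, S2, O1 and C4. Two bonds are new on that side: C9-C8 forms, and O1-C4 forms. C9-S2 drops to a single bond, C8-C4 drops to a single bond, and the formal charges on S2 and O1 are gone. The one group that is changed stands on C4: difluoromethyl in the difluoromethyl member, trifluoromethyl in the trifluoromethyl member. On both sides it sits directly on an atom whose bonds change: on the left C4 is an alkene carbon, and on the right it is the ring carbon bonded to O1 and C8.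

Two reaction energies within 1.0 kcal/mol of each other are too close to call; otherwise the more negative one is named as the lower; the level B3LYP-D3(BJ)/def2-SVP and the gas phase are common to the four reaction energies; the same structures, optimised at B3LYP-D3(BJ)/def2-SVP, are used for both kinds of energy, and the harmonic frequencies come from that level; one definition serves both members: right-hand side less left-hand side, taken between the separate, relaxed molecules of the two sides; in the free energies the temperature is 298.15 K and each molecule is an ideal gas at 1 atm; two molecules end as one in both reactions: translation and rotation are given up for vibration, a loss of entropy that the free energy counts and the electronic energy does not. In electronic energy the difluoromethyl member shows a reaction energy of -45.4 kcal/mol, the trifluoromethyl member one of -43.3 kcal/mol; the difference comes to 2.1 kcal/mol, and the lower value belongs to the difluoromethyl member. For the reaction energy in free energy the calculation returns -25.7 kcal/mol for the difluoromethyl member and -23.8 kcal/mol for the trifluoromethyl member: the difluoromethyl member is lower in reaction energy by 1.9 kcal/mol. On paper, the trifluoromethyl member's reaction forwards and the difluoromethyl member's backwards add up to an exchange, whose energy is the trifluoromethyl member's reaction energy less the difluoromethyl member's. The step from electronic energy to free energy changes the reaction energy of the difluoromethyl member by +19.7 kcal/mol and that of the trifluoromethyl member by +19.5 kcal/mol: the difference goes from +2.1 kcal/mol to +1.9 kcal/mol, a change of 0.2 kcal/mol. For 480 pairs from 376 reactions of the class, by size, reaction energies shift by 18.6 kcal/mol in the median and differences change by 0.5 kcal/mol; eight in ten differences change by no more than 1.0 kcal/mol; for the 374 pairs that can be ranked in electronic energy, the ranking in free energy is the same in 337, reversed in none and too close to call in 37; this pair was itself counted. If the pair is a new one of this class, estimate the difference in free energy by the one in electronic energy; eight times out of ten the two lie within 1.0 kcal/mol; the ranking is kept in 337 of 374 ranked pairs; single reaction energies are shifted at least twice as much, 18.6 kcal/mol against 0.5 kcal/mol in the median; whether the harmonic treatment is right in itself, these counts do not say. Carried over unchanged, this pair's difference would be off by 0.2 kcal/mol, within the 1.0 kcal/mol allowed; and the difluoromethyl member keeps the lower reaction energy from electronic energy to free energy.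

How often such an estimate holds was counted on some computed cases of the class; for further cases it may hold less often.

A basis as small as def2-SVP describes oxidised sulfur poorly. The electronic reaction energies are better taken from ωB97M-V/def2-TZVP, which on the same geometries gives -34.5 kcal/mol for the difluoromethyl member and -33.4 kcal/mol for the trifluoromethyl member. In free energy, by the same corrections as above, they become -14.8 kcal/mol for the difluoromethyl member and -13.9 kcal/mol for the trifluoromethyl member, so there the two reaction energies are too close to rank.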